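The ring on the left of `O=[c:2]1[o:4][n:5][c:6](-[c:9]2ccc(-c3cccc(F)c3)nc2)[o:3]1>>O=[C:2]=[O:4].Fc1cccc(-c2cc[c:9]([N:5]=[C:6]=[O:3])cn2)c1` has five atoms: C2, which carries the carbonyl oxygen, then O4, N5, C6 and O3. C6 bears a pyridine ring through C9, and that pyridine carries a fluorophenyl group. As drawn, from left to right, this step is a loss of carbon dioxide from a dioxazolone to an isocyanate (the Lossen type).

Three bonds break, N5-O4, C2-O3 and C9-C6, and one forms, C9-N5, so the pyridine carbon C9 ends up on N5. C6-O3 rises to a double bond, and O4-C2 rises to a double bond in the departing carbon dioxide. The saddle point and the minima on both sides were optimised at B3LYP-D3(BJ)/def2-SVP, and every other level here is a single point on those geometries. How high is the barrier at that level? What do the other levels give for this same saddle point, and how far does each number stand from the one at the geometry's own level?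

Energies are given in electronic energy at B3LYP-D3(BJ)/def2-SVP in the gas phase, unless something else is named, and a barrier is counted from the reactant at its lowest located minimum. Here the calculation finds a 41.9 kcal/mol barrier in electronic energy above the reactant at its lowest located minimum at B3LYP-D3(BJ)/def2-SVP in the gas phase.

Going through the single points one name after another, the list opens with a 41.2 kcal/mol barrier in electronic energy above the reactant at its lowest located minimum at B3LYP/6-31G(d)//B3LYP-D3(BJ)/def2-SVP in the gas phase. Staying with that family, next comes a 37.6 kcal/mol barrier in electronic energy above the reactant at its lowest located minimum at B3LYP-D3(BJ)/def2-TZVP//B3LYP-D3(BJ)/def2-SVP in the gas phase. A different family brings a 46.9 kcal/mol barrier in electronic energy above the reactant at its lowest located minimum at M06-2X/6-311+G(d,p)//B3LYP-D3(BJ)/def2-SVP in the gas phase. The last family opens with a 43.0 kcal/mol barrier in electronic energy above the reactant at its lowest located minimum at ωB97X-D/6-311+G(d,p)//B3LYP-D3(BJ)/def2-SVP in the gas phase. Its second entry is a 49.1 kcal/mol barrier in electronic energy above the reactant at its lowest located minimum at ωB97X-D/def2-SVP//B3LYP-D3(BJ)/def2-SVP in the gas phase.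

Now the reaction energies, from the dioxazolone to the two products. The starting figure is a reaction energy of -41.6 kcal/mol in electronic energy between the separate, relaxed molecules of the two sides at B3LYP-D3(BJ)/def2-SVP in the gas phase. The single points bring a reaction energy of -40.0 kcal/mol in electronic energy between the separate, relaxed molecules of the two sides at B3LYP/6-31G(d)//B3LYP-D3(BJ)/def2-SVP in the gas phase and a reaction energy of -45.3 kcal/mol in electronic energy between the separate, relaxed molecules of the two sides at B3LYP-D3(BJ)/def2-TZVP//B3LYP-D3(BJ)/def2-SVP in the gas phase. After those come a reaction energy of -42.2 kcal/mol in electronic energy between the separate, relaxed molecules of the two sides at M06-2X/6-311+G(d,p)//B3LYP-D3(BJ)/def2-SVP in the gas phase and a reaction energy of -44.9 kcal/mol in electronic energy between the separate, relaxed molecules of the two sides at ωB97X-D/6-311+G(d,p)//B3LYP-D3(BJ)/def2-SVP in the gas phase. Closing the list stands a reaction energy of -40.5 kcal/mol in electronic energy between the separate, relaxed molecules of the two sides at ωB97X-D/def2-SVP//B3LYP-D3(BJ)/def2-SVP in the gas phase.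

Back to the barrier, and to the distance of each level from the geometry's own. In the same order as before, in electronic energy in the gas phase, the change from B3LYP-D3(BJ)/def2-SVP to B3LYP/6-31G(d)//B3LYP-D3(BJ)/def2-SVP moves the barrier, counted from the reactant at its lowest located minimum, by 0.7 kcal/mol, which counts as about the same. Next in line, in electronic energy in the gas phase, the change from B3LYP-D3(BJ)/def2-SVP to B3LYP-D3(BJ)/def2-TZVP//B3LYP-D3(BJ)/def2-SVP lowers the barrier, counted from the reactant at its lowest located minimum, by 4.3 kcal/mol. Then, in electronic energy in the gas phase, the change from B3LYP-D3(BJ)/def2-SVP to M06-2X/6-311+G(d,p)//B3LYP-D3(BJ)/def2-SVP raises the barrier, counted from the reactant at its lowest located minimum, by 5.0 kcal/mol. Finally, in electronic energy in the gas phase, the change from B3LYP-D3(BJ)/def2-SVP to ωB97X-D/def2-SVP//B3LYP-D3(BJ)/def2-SVP raises the barrier, counted from the reactant at its lowest located minimum, by 7.2 kcal/mol.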